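The drawn structures come first: `Oc1ccc2c([C@H](N(C[C:4]#[CH:1])C)CC2)c1.C([N:3]=[N+:7]=[N-:8])c1ccc(F)cc1>>[cH:1]1[n:3](Cc2ccc(cc2)F)[n:7][n:8][c:4]1CN(C)[C@@H]1CCc2ccc(O)cc21`. Read left to right, the step is a cycloaddition of an azide to a terminal alkyne that gives the 1,4-triazole. In the substrate C1 is the alkyne carbon that bears the hydrogen, and C4 is the alkyne carbon joined to the methylene group on the tertiary amine nitrogen. In the fluorobenzyl azide N3 carries the benzyl carbon, N7 is the central nitrogen and N8 is the terminal one. C1-N3 and C4-N8 are the new bonds. The product carries a five-membered triazole ring.

Which quantities have to be known? The height of the barrier and the lengths of C1-N3 and C4-N8 in the transition structure.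

What could be argued before any calculation? The forecaster was given the structures, the bonds that change, the method and what was asked, but no number. The forecaster judged the alkyne to be essentially unactivated, because a saturated carbon stood between the triple bond and the amine. It reasoned that the fluorobenzyl azide would behave much like a simple alkyl azide. The forecaster thought the main cost would be bending the azide and the alkyne away from linearity and disrupting the conjugation of the azide. The forecaster expected N8 to reach further toward its carbon than N3. It reasoned that N8 would be unhindered with a large orbital lobe, while N3 should be encumbered by its benzyl group. Substitution at C4 should offset this preference only in part. C4-N8 was expected to be the closer contact, while C1-N3 should be the looser one.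

What kind of numbers can answer this? Energies and geometries were produced by a neural network potential, OrbMol v2. The potential was trained to match ωB97M-V/def2-TZVPD. Geometries and energies both include a correction from a small network taught on similar steps at the potential's target DFT level. The zero is the partners' complex, in gas-phase electronic energy.

How far apart do the two sides lie in energy? The calculation gives a reaction energy that comes to -71.4 kcal/mol, between the two end minima. How high is the barrier between them? This step carries a 23.8 kcal/mol barrier. The blind guess of 22.0 kcal/mol for the barrier lay 1.8 kcal/mol too low. Only one starting arrangement and conformer of the partners was followed.

What do the old bonds look like at the saddle point? Bond orders (Wiberg) and charges come from GFN2-xTB. The alkyne appears as C1-C4 with a bond order of 2.57 in the transition state, and the azide shows N3-N7 with a bond order of 1.46 and N7-N8 with a bond order of 2.07. And the new bonds? The same structure has C1-N3 with a bond order of 0.26 and C4-N8 with a bond order of 0.29.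

What do those two bonds measure once the ring is closed? The computed product has a C1-N3 length of 1.35 Å in the path's last minimum and a C4-N8 distance of 1.36 Å at the product end.

That leaves the two contacts at the saddle point. For the bond at the terminal alkyne carbon, the computed structure has C1-N3 at 2.15 Å at the saddle point. The guess of 2.18 Å for C1-N3 was 0.03 Å too long. For the bond at C4, the same structure has C4-N8 of length 2.11 Å in the transition state. The guess of 2.08 Å for C4-N8 lay 0.03 Å too short.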